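`O=[C:1]=[CH:3]F.COC[CH:9]=[O:6]>>COC[C@@H:9]1[C@@H:3](F)[C:1](=O)[O:6]1`

`O=[C:1]=[CH:3]Br.COC[CH:9]=[O:6]>>COC[C@H:9]1[C@H:3](Br)[C:1](=O)[O:6]1`

The pair shown is made of two reactions of a single class: each time, from left to right as drawn, a [2+2] cycloaddition of a ketene with a carbonyl compound to a beta-lactone.

Both members take the same carbonyl compound on the left-hand side, `COC[CH:9]=[O:6]`, with its aldehyde carbon C9 and its oxygen O6. Beside it stands a ketene: `O=[C:1]=[CH:3]F` in the fluoro member, `O=[C:1]=[CH:3]Br` in the bromo member, each with the carbons C1 and C3. The right-hand side of each member is one molecule, `COC[C@@H:9]1[C@@H:3](F)[C:1](=O)[O:6]1` for the fluoro member and `COC[C@H:9]1[C@H:3](Br)[C:1](=O)[O:6]1` for the bromo member. Each of these molecules holds a four-membered ring. The ring atoms are C1, C3, C9 and O6. Two bonds are new on the right-hand side: C3-C9 forms, and C1-O6 forms. The double bond C3-C1 drops to a single bond, and the double bond C9-O6 drops to a single bond. The one group changed is the halogen atom: fluorine in the fluoro member, bromine in the bromo member. On both sides of each reaction it stands on C3, an atom whose bonds change, and in the ring that atom is bonded to C1 and C9.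

Lower means more negative or less positive, and a lower member is named only where the two differ by more than 1.0 kcal/mol; reactants and products keep the structures optimised at B3LYP-D3(BJ)/def2-SVP, at whichever level their energy is computed; one definition serves both members: right-hand side less left-hand side, taken between the separate, relaxed molecules of the two sides; neither the kind of energy nor the medium changes: each number is an electronic reaction energy in the gas phase. The reaction energies at B3LYP-D3(BJ)/def2-SVP are -46.7 kcal/mol (the fluoro member) and -38.8 kcal/mol (the bromo member); the two differ by 7.9 kcal/mol, with the fluoro member the lower. At ωB97M-V/def2-TZVP, -47.7 kcal/mol is computed as the reaction energy of the fluoro member, -39.4 kcal/mol as that of the bromo member; the fluoro member's reaction energy is the lower of the two, by 8.3 kcal/mol. Subtracting the fluoro member's reaction energy from the bromo member's gives the energy of a formal exchange: the bromo member's reaction forwards, the fluoro member's backwards. The step from B3LYP-D3(BJ)/def2-SVP to ωB97M-V/def2-TZVP changes the reaction energy of the fluoro member by -1.0 kcal/mol and that of the bromo member by -0.6 kcal/mol; the difference between the two changes by 0.4 kcal/mol, from +7.9 kcal/mol to +8.3 kcal/mol. For 461 counted pairs from 357 reactions of the class, by size, reaction energies shift by 0.8 kcal/mol in the median and differences change by 0.4 kcal/mol; eight in ten differences change by no more than 0.9 kcal/mol; of 393 pairs with a lower member at B3LYP-D3(BJ)/def2-SVP, that member is still the lower at ωB97M-V/def2-TZVP in 382, the other one in none, and the call is too close in 11; this pair is one of the pairs counted for the class. If a pair is a new one of this class, take the difference as it stands at B3LYP-D3(BJ)/def2-SVP and use that value at ωB97M-V/def2-TZVP: eight pairs out of ten stay within 0.9 kcal/mol; the ranking is kept in 382 of 393 ranked pairs; for a single reaction energy the median shift is 0.8 kcal/mol: at least twice a difference's 0.4 kcal/mol; the accuracy of either level is not what these counts test. This pair: a change of 0.4 kcal/mol in the difference, within the 0.9 kcal/mol that covers eight pairs in ten; the fluoro member stays the lower member, at B3LYP-D3(BJ)/def2-SVP and at ωB97M-V/def2-TZVP.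

How often such an estimate holds was counted on some computed cases of the class; for further cases it may hold less often.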